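The question is how high the barrier of the step `C[Si](C)(C)[C:5](C)=[CH2:2].FC(F)(F)[C:4](=[O:1])[O:7][OH:3]>>C[Si](C)(C)[C@:5]1(C)[CH2:2][O:3]1.FC(F)(F)[C:4]([OH:1])=[O:7]` stands and what its transition state looks like. The forecaster could see the structures, the bonds that change, the level and the medium, and it could see no number of the calculation.

The step drawn here, read from left to right, is an epoxidation of an alkene by a peracid (the Prilezhaev reaction).

Partner A is `[CH2:2]=[C:5](C)[Si](C)(C)C`, which bears C2 and C5, and partner B is `[O:1]=[C:4]([O:7][OH:3])C(F)(F)F`, which bears O1, O3, C4, O7 and H3.

In partner A, C2 is the methylene end of the double bond and C5 carries a methyl group and the trimethylsilyl group. In partner B, a chain runs from C4 through O7 to O3, O3 carries H3, and C4 carries the trifluoromethyl group and the carbonyl oxygen O1. Reading the drawing, C2-O3, C5-O3 and H3-O1 form, while O3-H3 and O3-O7 break. So O3 moves over to the two alkene carbons and H3 moves over to O1. On the product side, O3 bridges C2 and C5, and the former H3 is bonded to O1 of the acid.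

The forecaster guessed at four things: the barrier, the C5-O3 distance, the O3-H3 distance and the position of the transition state. The forecaster reasoned that the trifluoromethyl group would make partner B strongly electrophilic and would give it a very good leaving group. The methyl and trimethylsilyl groups on C5 should push electron density into the double bond, and that should bring the barrier down further. The forecaster concluded that the barrier above the complex would be low beside that of an ordinary alkyl peracid. The forecaster reasoned that C5 would be the carbon better able to stabilise positive charge, and that O3 would stay at some distance from it. The proton was expected to trail the cleavage of the peroxide bond, and H3 should still be essentially bonded to O3, with that bond only slightly stretched. The forecaster inferred that the forming carbon-oxygen bonds would still be far from their final lengths and that the proton would have moved very little. It concluded that the transition state would be early.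

The calculation locates a saddle point with a single imaginary frequency of 360i cm-1. Along the path the bonds change in one stage.

Next comes the height of the climb. What follows is electronic energy at ωB97M-V/def2-TZVP on geometries from B3LYP-D3(BJ)/def2-SVP in the gas phase, with each barrier counted from the complex of the two partners, wherever nothing else is named. For the whole step the calculation yields a reaction energy of -57.7 kcal/mol in electronic energy between the minima at the two ends of the path at ωB97M-V/def2-TZVP//B3LYP-D3(BJ)/def2-SVP in the gas phase. On the geometries optimised at B3LYP-D3(BJ)/def2-SVP, the saddle point's and those of the minima on both sides, the barrier in electronic energy above the complex of the two partners in the gas phase comes to 13.0 kcal/mol at B3LYP-D3(BJ)/def2-SVP, 23.3 kcal/mol at M06-2X/6-311+G(d,p), 24.4 kcal/mol at M06-2X/6-31G(d), 21.8 kcal/mol at ωB97X-D/def2-SVP and 20.4 kcal/mol at ωB97M-V/def2-TZVP. The blind forecast of 12.5 kcal/mol for the barrier in electronic energy above the complex of the two partners at ωB97M-V/def2-TZVP//B3LYP-D3(BJ)/def2-SVP in the gas phase proved 7.9 kcal/mol too low.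

Now the distances at the saddle point. On the carbon side, the optimised structure has a C5-O3 distance of 2.17 Å at the transition state. The forecast of 2.25 Å for C5-O3 proved 0.08 Å too long, which counts as a hit. C2-O3 at the transition state, 2.19 Å, and C5-O3, 2.17 Å, are about the same. At the departing proton, the structure has an O3-H3 distance of 0.99 Å at the transition state. The forecast of 1.02 Å for O3-H3 proved 0.03 Å too long, which counts as a hit. The new bond to that proton stands at an H3-O1 distance of 1.77 Å. Along the peroxide link, the path runs from an O3-O7 distance of 1.43 Å at the reactant end of the path to an O3-O7 distance of 1.79 Å at the transition state.

Between the two partners, the gap from the HOMO of partner B to the LUMO of partner A at B3LYP-D3(BJ)/def2-SVP, 8.8 eV, is larger than the gap from the HOMO of partner A to the LUMO of partner B at B3LYP-D3(BJ)/def2-SVP, 5.2 eV. The bond orders are of Wiberg's kind, in the IAO basis and the charges are IAO charges, at B3LYP-D3(BJ)/def2-SVP. At the saddle point, partner A has given up 0.32 e of charge at the transition state. On O7 the path goes from a charge of -0.16 e on O7 at the reactant end of the path to a charge of -0.30 e on O7 at the transition state.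

How far have the bonds come? For the two carbon-oxygen bonds, C2-O3 has covered 28% of the way to its product bond order, and C5-O3 has covered 24% of the way to its product bond order. On the peroxide link, O3-O7 has covered 43% of the way to its product bond order. For the moving proton, H3-O1 has covered 14% of the way to its product bond order, and O3-H3 has covered 3% of the way to its product bond order. Over the whole set, the structure has a synchronicity of 0.69 at the transition state. The several forming and breaking bonds have made 22% of their change in bond order on average at the transition state. The blind forecast that the transition state would be early holds: this is an early transition state.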